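Which bonds have to be made and broken? Read them off the reaction as drawn, `C[CH2:8][OH:3].CC(C)(OC(F)(F)F)[CH:5]=[O:9]>>C[CH:8]=[O:3].CC(C)(OC(F)(F)F)[CH2:5][OH:9]`: H8-C5 and H3-O9 form, H8-C8 and O3-H3 break. You can follow the two hydrogens by the labels of the atoms they start on. H8 moves from C8 to C5, and H3 moves from O3 to O9. What happens to the two carbon-oxygen bonds? C8-O3 rises to a double bond, and C5-O9 drops to a single bond. So the alcohol `CCO` becomes `CC=O`, and the carbonyl compound `CC(C)([CH:5]=[O:9])OC(F)(F)F` becomes `CC(C)([CH2:5][OH:9])OC(F)(F)F`. Note that C5 is bonded to a carbon that carries two methyl groups and a trifluoromethoxy group.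

As drawn, from left to right, this step is an uncatalysed transfer of two hydrogens from an alcohol to a carbonyl group.

What do you want to know now? How high is the saddle point, what separates the two sides, and how far do those numbers differ from level to level? Where were the structures found? The saddle point and the minima on both sides were optimised at B3LYP-D3(BJ)/def2-SVP, and every other level you meet here is a single point on those geometries. The level is B3LYP-D3(BJ)/def2-SVP in the gas phase, the energies are given in electronic energy and a barrier is counted from the separated molecules, unless something else is named.

Start with the geometry's own level. The calculation finds a 16.5 kcal/mol barrier in electronic energy above the separated molecules at B3LYP-D3(BJ)/def2-SVP in the gas phase. And the two sides? For them the balance is a -4.6 kcal/mol reaction energy in electronic energy between the separate, relaxed molecules of the two sides at B3LYP-D3(BJ)/def2-SVP in the gas phase.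

Now keep the functional and change the basis set. What stands at the saddle point then? This single point yields a 22.0 kcal/mol barrier in electronic energy above the separated molecules at B3LYP-D3(BJ)/def2-TZVP//B3LYP-D3(BJ)/def2-SVP in the gas phase. The two sides come out with a -3.9 kcal/mol reaction energy in electronic energy between the separate, relaxed molecules of the two sides at B3LYP-D3(BJ)/def2-TZVP//B3LYP-D3(BJ)/def2-SVP in the gas phase. How far apart are the two barriers? From B3LYP-D3(BJ)/def2-SVP to B3LYP-D3(BJ)/def2-TZVP//B3LYP-D3(BJ)/def2-SVP the barrier, counted from the separated molecules, rises by 5.5 kcal/mol; both barriers are in electronic energy in the gas phase.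

Next, keep that basis set and change the functional. What do you get now? The second single point brings an 18.7 kcal/mol barrier in electronic energy above the separated molecules at PBE0-D3(BJ)/def2-TZVP//B3LYP-D3(BJ)/def2-SVP in the gas phase. For the two sides you read a -4.0 kcal/mol reaction energy in electronic energy between the separate, relaxed molecules of the two sides at PBE0-D3(BJ)/def2-TZVP//B3LYP-D3(BJ)/def2-SVP in the gas phase. And measured against the geometry's own level? From B3LYP-D3(BJ)/def2-SVP to PBE0-D3(BJ)/def2-TZVP//B3LYP-D3(BJ)/def2-SVP the barrier, counted from the separated molecules, rises by 2.2 kcal/mol; both barriers are in electronic energy in the gas phase.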